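Of the bond that forms and the bond that breaks in this step, which has come further at the transition state? The step as drawn is `CC[S@@:7](=O)[O:5][CH2:9][C:3]#[C:1]c1cccc([N+](=O)[O-])c1>>CC[S:7](=O)(=[O:5])[C:1](c1cccc([N+](=O)[O-])c1)=[C:3]=[CH2:9]`. As drawn, from left to right, this step is a [2,3] rearrangement of a propargyl sulfinate to an allenyl sulfone.

A careful answer starts with the structures. On the left, S7 carries an ethyl group, a terminal oxygen and O5. O5 leads to the methylene carbon C9, C9 leads to C3, and C3 is triply bonded to C1, which bears a benzene ring with a nitro group in the meta position. On the right, S7 carries the ethyl group, two oxygens and C1, and the chain of C1, C3 and C9 is an allene with C9 as its methylene end. By the drawing, C1-S7 forms and C9-O5 breaks. C1-C3 drops to a double bond, C3-C9 rises to a double bond, and O5-S7 rises to a double bond.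

Three things have to be known. How long are the two reacting bonds at the saddle point? How far has each one travelled? Does S7 give up electrons as it reaches C1, and which atoms take them?

At the transition state the reacting atoms form a ring of five atoms. The optimised saddle point has C1-S7 at 1.91 Å and C9-O5 at 1.65 Å at the transition state. A length needs a reference, and the ends of the path supply a C1-S7 distance of 1.83 Å at the product end of the path and a C9-O5 distance of 1.43 Å at the reactant end of the path.

Lengths alone leave the comparison open, so bond orders come next. Here, by bond order is meant the Wiberg bond order in the IAO basis, by charge the IAO charge, at B3LYP-D3(BJ)/def2-SVP. The saddle point carries a C1-S7 bond order of 0.66 at the transition state and a C9-O5 bond order of 0.65. Set against the ends of the path, C1-S7 has covered 92% of the way to its product bond order, while C9-O5 has covered 32% of the way to its product bond order. At the transition state, C9-O5 is less advanced than C1-S7. The two forming and breaking bonds have made 62% of their change in bond order on average at the transition state, and the transition state is late.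

And the electrons? Sulfur is the atom to check, and the calculation places S7 with a charge of 1.22 e at the reactant end of the path and S7 with a charge of 1.69 e at the transition state. The alkyne carbon comes next, with C1 with a charge of -0.04 e at the reactant end of the path and C1 with a charge of -0.22 e at the transition state. The oxygen in the ring shows O5 with a charge of -0.56 e at the reactant end of the path and O5 with a charge of -0.66 e at the transition state.

Only now does the height of the climb come up, and a sceptic wants to know how much of it rests on the method. Unless the sentence names something else, read every energy as electronic energy at ωB97M-V/def2-TZVP on geometries from B3LYP-D3(BJ)/def2-SVP in the gas phase and every barrier as measured from the minimum at the reactant end of the path. Level after level on the same structures (the saddle point and the minima on both sides, from B3LYP-D3(BJ)/def2-SVP), the barrier in electronic energy above the minimum at the reactant end of the path in the gas phase reads 30.7 kcal/mol at B3LYP-D3(BJ)/def2-SVP, 25.2 kcal/mol at B3LYP-D3(BJ)/def2-TZVP, 29.3 kcal/mol at M06-2X/def2-TZVP, 31.3 kcal/mol at ωB97X-D/6-311+G(d,p) and 25.2 kcal/mol at ωB97M-V/def2-TZVP.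

Does a surrounding medium matter? Going from the gas phase to the SMD (solvation model based on density) continuum model of acetonitrile at B3LYP-D3(BJ)/def2-SVP, in electronic energy, lowers the barrier, counted from the minimum at the reactant end of the path, by 1.7 kcal/mol. In the other medium examined, going from the gas phase to the SMD (solvation model based on density) continuum model of toluene at B3LYP-D3(BJ)/def2-SVP, in electronic energy, moves the barrier, counted from the minimum at the reactant end of the path, by 0.1 kcal/mol: the two values count as about the same.

Where does the step end? The path closes with a -10.8 kcal/mol reaction energy at ωB97M-V/def2-TZVP//B3LYP-D3(BJ)/def2-SVP in the gas phase, in electronic energy, between the minima at the two ends of the path.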